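I start with what is drawn. The first molecule, `Br[c:6]1[cH:4][cH:5]o[cH:2]1`, is a five-membered ring with an oxygen between C2 and C5 and a bromine on C6. C4 carries only hydrogen. The partner is `C1CC1[CH:1]=[O:7]`, an aldehyde whose carbon C1 bears a cyclopropyl group. C5-C1 forms and C2-O7 forms. C4-C6 rises to a double bond, and C1-O7 drops to a single bond. The reacting atoms make a ring of six at the transition state, endo. The product is `Br[C:6]1=[CH:4][C@@H:5]2O[C@H:2]1[O:7][C@@H:1]2C1CC1`.

What would I expect before any number? The forecaster reasoned that the furan ring gives up its cyclic stabilisation, which should push the barrier up and thin out the driving force. It reasoned that the carbonyl pi bond is strong, so the trade for the new sigma bonds should pay poorly. The forecaster thought that neither the bromine nor the cyclopropyl group would give a polar push. It expected a high climb and a reaction energy near zero, on the releasing side.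

Now I need a convention: what follows is electronic energy at ωB97M-V/def2-TZVP on geometries from B3LYP-D3(BJ)/def2-SVP in the gas phase wherever nothing else is named, with each barrier counted from the separated molecules. For the climb I get a barrier of 27.9 kcal/mol in electronic energy above the separated molecules at ωB97M-V/def2-TZVP//B3LYP-D3(BJ)/def2-SVP in the gas phase. The blind forecast of 33.0 kcal/mol for the barrier in electronic energy above the separated molecules at ωB97M-V/def2-TZVP//B3LYP-D3(BJ)/def2-SVP in the gas phase was 5.1 kcal/mol too high. The two sides differ by a reaction energy of 2.5 kcal/mol in electronic energy between the separate, relaxed molecules of the two sides at ωB97M-V/def2-TZVP//B3LYP-D3(BJ)/def2-SVP in the gas phase. On the balance of the step, the blind forecast of -3.0 kcal/mol for the reaction energy in electronic energy between the separate, relaxed molecules of the two sides at ωB97M-V/def2-TZVP//B3LYP-D3(BJ)/def2-SVP in the gas phase was 5.5 kcal/mol too low.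

I go on through the kinds of energy. With vibrations at rest included, going from electronic energy to electronic energy with zero-point energy at B3LYP-D3(BJ)/def2-SVP in the gas phase raises the barrier, counted from the separated molecules, by 1.4 kcal/mol. The enthalpy of activation is the gap in heat content between the saddle point and the starting molecules, thermal energy included. Here going from electronic energy to enthalpy at B3LYP-D3(BJ)/def2-SVP in the gas phase moves the barrier, counted from the separated molecules, by 0.6 kcal/mol, which counts as about the same. Next, going from electronic energy to free energy (harmonic, 1 atm) at B3LYP-D3(BJ)/def2-SVP in the gas phase raises the barrier, counted from the separated molecules, by 14.6 kcal/mol. With the low modes treated separately I find a barrier of 43.0 kcal/mol in free energy (low modes after Grimme, 1 atm) above the separated molecules at ωB97M-V/def2-TZVP//B3LYP-D3(BJ)/def2-SVP in the gas phase.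

Same geometries, other levels: on the geometries optimised at B3LYP-D3(BJ)/def2-SVP, the saddle point's and those of the minima on both sides, the barrier in electronic energy above the separated molecules in the gas phase comes to 27.2 kcal/mol at B3LYP-D3(BJ)/def2-SVP, 23.2 kcal/mol at PBE0-D3(BJ)/def2-SVP, 24.8 kcal/mol at PBE0-D3(BJ)/def2-TZVP and 27.9 kcal/mol at ωB97M-V/def2-TZVP. Against the geometry's own level, in electronic energy in the gas phase, the change from B3LYP-D3(BJ)/def2-SVP to PBE0-D3(BJ)/def2-SVP//B3LYP-D3(BJ)/def2-SVP lowers the barrier, counted from the separated molecules, by 3.9 kcal/mol. Likewise, in electronic energy in the gas phase, the change from B3LYP-D3(BJ)/def2-SVP to PBE0-D3(BJ)/def2-TZVP//B3LYP-D3(BJ)/def2-SVP lowers the barrier, counted from the separated molecules, by 2.4 kcal/mol.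

I close on the other standard state, which gives a barrier of 41.1 kcal/mol in free energy (low modes after Grimme, 1 M) above the separated molecules at ωB97M-V/def2-TZVP//B3LYP-D3(BJ)/def2-SVP in the gas phase.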